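Question: which bonds change when these two molecules join, and what barrier does the calculation give for the step? In `C/[N:5]=[N+:9](\C)[N-:4]C(=O)C(F)(F)F.CO[C:8]#[C:1]C>>CO[C:8]1=[C:1](C)[N:5](C)[N:9](C)[N:4]1C(=O)C(F)(F)F`, a methyl group sits on N5, a second methyl group sits on N9, and a trifluoroacetyl group sits on N4; on the alkyne, a methoxy group sits on C8 and a methyl group on C1. As drawn, from left to right, this step is a 1,3-dipolar cycloaddition of an azimine to an alkyne.

The azimine is a chain of three nitrogen atoms, with N9 in the centre. As drawn, N5 and N9 share a double bond, N9 carries the formal positive charge, and N4 carries the formal negative charge. N4 is bonded to the carbonyl carbon of the trifluoroacetyl group, and the carbon next to that carbonyl bears three fluorine atoms. The other molecule is an alkyne with two different ends: C8 is bonded to the oxygen atom of the methoxy group, C1 to a methyl carbon, and neither alkyne carbon bears hydrogen.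

The two ends of the nitrogen chain meet the two alkyne carbons, while the central N9 gains no new partner. Two bonds form: N5-C1 and N4-C8. N5-N9 drops to a single bond, and the triple bond C1-C8 becomes a double bond. At the saddle point, the reacting atoms N5, N9, N4, C8 and C1 form a ring of five atoms. The product holds a new five-membered ring with C1-C8 as its double bond. Each of the three nitrogen atoms now bears three single bonds and no formal charge.

Geometries from B3LYP-D3(BJ)/def2-SVP; on them electronic energies in the gas phase, barriers from the separated molecules. At B3LYP/def2-SVP this step's barrier is 15.4 kcal/mol, at B3LYP-D3(BJ)/def2-SVP 4.9 kcal/mol: a move by -10.5 kcal/mol. The 255 steps of its class computed alike show -8.8 kcal/mol in the median for that change, eight of ten between -10.2 kcal/mol and -7.4 kcal/mol: this step lies under the lower end of that span. For a next step of this class computed alike: add the class's median to the barrier at B3LYP/def2-SVP and allow for 1.4 kcal/mol: so near the sum came to the barrier at B3LYP-D3(BJ)/def2-SVP in eight of ten or more of these steps. Tried on this step: 6.6 kcal/mol expected, 4.9 kcal/mol found at B3LYP-D3(BJ)/def2-SVP: off by 1.7 kcal/mol, outside the allowance. B3LYP-D3(BJ)/def2-SVP puts this step's barrier too low: on the same geometries ωB97M-V/def2-TZVP gives 12.6 kcal/mol.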